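`O=C1CC[N+:8](=[CH2:5])[N-:3]1.CC(C)C[C:9]#[CH:6]`

Two bonds form, C5-C9 and N3-C6, and none breaks as drawn: `O=C1CC[N+:8](=[CH2:5])[N-:3]1.CC(C)C[C:9]#[CH:6]>>CC(C)C[C:9]1=[CH:6][N:3]2C(=O)CC[N:8]2[CH2:5]1`. As drawn, from left to right, this step is a 1,3-dipolar cycloaddition of an azomethine imine to an alkyne. Start with the left-hand molecule, a five-membered ring holding a carbonyl group and two adjacent nitrogens. In that ring N8 has the formal plus charge and a double bond to C5, a methylene end outside the ring. N3 has the formal minus charge and is bonded to N8 and to the carbonyl carbon. In the alkyne, C6 is the terminal carbon, still carrying its hydrogen, and C9 carries the isobutyl group.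

Now the connections. C5 bonds to C9 and N3 bonds to C6, which links N3, N8, C5, C9 and C6 into a new ring. C5-N8 drops to a single bond. C9-C6 drops to a double bond, from the triple bond of the alkyne. C5 ends up between N8 and C9 as a ring methylene, and N3 ends up bonded to N8, C6 and the carbonyl carbon. The product has two five-membered rings sharing the nitrogen-nitrogen bond, and both formal charges are gone.

The drawing fixes which atoms join. It leaves open the energy of the path and the geometry along it. Two conventions to keep in mind for what comes next. Energies are given in electronic energy at B3LYP-D3(BJ)/def2-SVP in the gas phase and a barrier is counted from the complex of the two partners, unless something else is named. The bond orders are of Wiberg's kind, in the IAO basis and the charges are IAO charges.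

Where does the transition state lie? The transition state lies at 39% of the stretch of the path in which the bonds change. Now C5-C9 and N3-C6 at that point: 39% into the stretch of the path in which the bonds change, the electronic energy at B3LYP-D3(BJ)/def2-SVP in the gas phase stands at 14.4 kcal/mol above the complex of the two partners; C5-C9 is 2.20 Å long (bond order 0.33), N3-C6 is 2.24 Å long (0.27).

How high is the barrier? The climb comes out as a barrier of 14.4 kcal/mol above the complex of the two partners, in electronic energy at B3LYP-D3(BJ)/def2-SVP in the gas phase. Beside it stands a barrier of 17.3 kcal/mol above the complex of the two partners, in electronic energy at ωB97M-V/def2-TZVP//B3LYP-D3(BJ)/def2-SVP in the gas phase.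

How far have the bond changes come at the transition state? Judged by how far the bond changes have come at the transition state, 29% on average (under 40% early, over 60% late), the transition state is early; the per cent of the stretch says where it lies on the way, which is another measure. Along the path the bonds change in one stage.

Beyond the transition state, C5, C9, N3 and C6 remain the atoms to watch. 73% into the stretch of the path in which the bonds change, the electronic energy at B3LYP-D3(BJ)/def2-SVP in the gas phase stands at 7.9 kcal/mol below the complex of the two partners; C5-C9 is 1.71 Å long (bond order 0.85), N3-C6 is 1.87 Å long (0.72). The path goes on beyond the point at 73% of that stretch: the energy there is still 44.2 kcal/mol above the minimum at the product end of the path. The calculation gives a reaction energy of -52.1 kcal/mol between the minima at the two ends of the path, in electronic energy at B3LYP-D3(BJ)/def2-SVP in the gas phase.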